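Which bonds change between the two sides of this step, and what margin belongs on a further step of its class?

In the reaction `C[C:2](C#N)=[N+:8]=[N-:4].N#C[C:7]#[CH:5]>>C[C@:2]1(C#N)[N:8]=[N:4][CH:5]=[C:7]1C#N`, C2 carries a methyl group and a cyano group, C7 carries a cyano group, and C5 carries one hydrogen.

As drawn, from left to right, this step is a 1,3-dipolar cycloaddition of a diazo compound to an alkyne.

Two molecules stand on the left. One is the diazo compound, in which C2 is double-bonded to N8; N8 bears the formal positive charge, and N4, the terminal nitrogen, bears the formal negative charge. The other is the alkyne, whose triple bond joins C7 to C5, with C5 as its terminal carbon. One molecule stands on the right: a ring of five atoms, running C2, N8, N4, C5, C7, with N8 and N4 adjacent and free of formal charge. Two bonds form. C2-C7 joins the diazo carbon to the alkyne carbon that bears the cyano group, and N4-C5 joins the terminal nitrogen to the alkyne carbon that bears the hydrogen. No bond is lost entirely: C2-N8 drops to a single bond, and C7-C5 drops to a double bond. In the product, C2 holds four different groups, namely methyl, cyano, N8 and C7, and it is drawn as a stereocentre of one configuration.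

The comparison is of electronic energies in the gas phase; the geometries come from B3LYP-D3(BJ)/def2-SVP and stay the same at both levels; a reaction energy is the difference between the separate, relaxed molecules of the two sides.

At B3LYP/def2-SVP this step's reaction energy is -38.5 kcal/mol; at B3LYP-D3(BJ)/def2-SVP it is -45.2 kcal/mol: a shift of -6.7 kcal/mol.

In this class, with 479 steps counted, shifts run from -9.5 kcal/mol to -5.5 kcal/mol in eight cases of ten, with a median of -7.3 kcal/mol; this step is among those counted and lies inside that span.

On a further step of the class, take 7.3 kcal/mol off the value at B3LYP/def2-SVP, and the result estimates that step's reaction energy at B3LYP-D3(BJ)/def2-SVP, usually to within 2.2 kcal/mol, that span's farthest reach from its median; the margin is on the shift between the two levels alone, not on how accurate either level is.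

For this step the rule yields -38.5 kcal/mol less 7.3 kcal/mol, that is -45.8 kcal/mol; at B3LYP-D3(BJ)/def2-SVP the calculation gives -45.2 kcal/mol, 0.6 kcal/mol away, inside the margin.

How often such an estimate holds was counted on some computed cases of the class; for further cases it may hold less often.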